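Start with me at the reactant end of the path, where you have the two partners as drawn. The whole step reads `C[S:2]C1CC1.Clc1ccc([C:4](=[O:3])[O:1][OH:8])cc1>>C[S@:2](C1CC1)=[O:8].Clc1ccc([C:4]([OH:3])=[O:1])cc1`. On the left you see `CSC1CC1` and `O=C(OO)c1ccc(Cl)cc1`. The step drawn here, read from left to right, is an oxidation of a sulfide or thiophene at sulfur by a peracid.

Take the sulfide. Its sulfur, S2, carries a methyl group and a cyclopropyl group. Now take the peracid. A benzene ring bears chlorine at one position and C4 at the opposite position. C4 is doubly bonded to O3 and singly bonded to O1. O1 is joined to O8, and O8 carries H8.

What do you find on the right? S2 keeps both of its groups and now carries O8 as well. The former H8 is now bonded to O3, and O1 stays on C4. Count the changes. Two bonds form and two break: S2-O8 forms, H8-O3 forms, O8-H8 breaks and O8-O1 breaks. Around C4 the drawing shows a swap as well: C4-O3 drops to a single bond and O1-C4 rises to a double bond. O8 has passed from the peracid to sulfur, giving `C[S@@:2](=[O:8])C1CC1`, and what remains of the peracid is `O=C(O)c1ccc(Cl)cc1`. Notice that three of the four bonds that form or break end on O8.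

Two conventions come next. Unless something else is named, an energy here is an electronic energy at B3LYP-D3(BJ)/def2-SVP in the gas phase, and a barrier is counted from the complex of the two partners. Bond orders are Wiberg bond orders in the IAO basis and charges are IAO charges.

Keep your eye on O8 and on H8 as you read this point: 1% into the stretch of the path in which the bonds change, the electronic energy at B3LYP-D3(BJ)/def2-SVP in the gas phase stands at 6.8 kcal/mol above the complex of the two partners; S2-O8 is 2.53 Å long (bond order 0.11), H8-O3 is 1.80 Å long (0.08), O8-H8 is 0.99 Å long (0.76), O8-O1 is 1.50 Å long (0.87).

Where does the transition state lie? The transition state comes at 30% of the stretch of the path in which the bonds change. How far have the bonds come there? Judged by how far the bond changes have come, the transition state is early. In the calculation, the climb to that saddle point comes out as a 10.7 kcal/mol barrier in electronic energy above the complex of the two partners at B3LYP-D3(BJ)/def2-SVP in the gas phase. Beside it stands an 18.1 kcal/mol barrier in electronic energy above the complex of the two partners at ωB97M-V/def2-TZVP//B3LYP-D3(BJ)/def2-SVP in the gas phase.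

At the transition state, how does H8-O3 stand against S2-O8? At the transition state, H8-O3 is less advanced than S2-O8. And O8-H8 against O8-O1? At the transition state, O8-O1 is further along than O8-H8.

The path runs in one stage. Do the four bonds change together or one after the other? Along the path H8-O3 lags behind S2-O8, and along the path O8-O1 changes before O8-H8. How do H8-O3 and O8-H8 run against each other? Along the path H8-O3 and O8-H8 change together. Where on the stretch do S2-O8 and O8-O1 reach their midpoints? S2-O8 reaches half of its change at 46% of the stretch of the path in which the bonds change, and O8-O1 reaches half of its change at 36% of that stretch.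

Now come back to O8, H8 and O3 and read the same four bonds again: 99% into the stretch of the path in which the bonds change, the electronic energy at B3LYP-D3(BJ)/def2-SVP in the gas phase stands at 21.1 kcal/mol below the complex of the two partners; S2-O8 is 1.59 Å long (bond order 1.07), H8-O3 is 1.11 Å long (0.60), O8-H8 is 1.47 Å long (0.25), O8-O1 is 2.35 Å long (0.02). The point at 99% of that stretch is not the path's end: its energy stands 23.6 kcal/mol above the minimum at the product end of the path. For the step as a whole, the calculation gives a reaction energy in electronic energy between the minima at the two ends of the path at B3LYP-D3(BJ)/def2-SVP in the gas phase that comes to -44.7 kcal/mol. A basis as small as def2-SVP describes oxidised sulfur poorly. B3LYP-D3(BJ)/def2-SVP puts this step's reaction energy too high: on the same geometries ωB97M-V/def2-TZVP gives -54.8 kcal/mol.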